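The question: how high is the barrier of the step `CC[C@@H:6](C(F)(F)F)[C:1](=O)[CH:2]=[N+:4]=[N-:3]>>CC[C@@H:6](C(F)(F)F)[CH:2]=[C:1]=O.[N:4]#[N:3]`, and how far has each changing bond come at the top of that barrier? A forecaster could see the drawn structures and the list of bonds that change, and could see no number from the calculation.

As drawn, from left to right, this step is a Wolff rearrangement.

On the left side, C1 carries the carbonyl oxygen and stands between C6 and C2. C2 carries one hydrogen and the diazo group, with N4 bonded to C2 and N3 at the end of the chain. C6 is a stereocentre with a hydrogen, an ethyl group and a trifluoromethyl group. On the right side, C6 is attached to C2, C1 is the middle carbon of a cumulated chain that ends in the oxygen, and N4 and N3 have left as a molecule of dinitrogen. One bond forms, C6-C2. Two bonds break, C6-C1 and C2-N4. C1-C2 rises to a double bond, and N4-N3 rises to a triple bond.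

The forecaster reasoned that the trifluoromethyl group would withdraw strongly from C6, which would make C6 a reluctant migrating group. The forecaster thought, probably mistakenly, that the carbonyl oxygen would help by accepting electron density as C1 turned into the central carbon of the cumulated chain; in the usual picture that oxygen helps by donating electron density to C1. The forecaster judged that the net effect would be a barrier somewhat raised. The forecaster argued that the departing nitrogen would be the driving force, and that the developing electron deficiency at C2 would pull the migrating group across. The forecaster inferred that C2-N4 should be the most stretched of the breaking bonds. C6-C1 should be lengthened only modestly, with the new C6-C2 bond expected to be still long. The forecaster concluded that nitrogen loss far along and migration just beginning would add up to a central transition state.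

The energies come next. Unless something else is named, an energy here is an electronic energy at ωB97M-V/def2-TZVP on geometries from B3LYP-D3(BJ)/def2-SVP in the gas phase, and a barrier is counted from the reactant at its lowest located minimum. Over the whole step the calculation yields a reaction energy of -35.0 kcal/mol in electronic energy between the separate, relaxed molecules of the two sides at ωB97M-V/def2-TZVP//B3LYP-D3(BJ)/def2-SVP in the gas phase. As one test of the medium, going from the gas phase to a conductor-like polarizable continuum model of acetonitrile at B3LYP-D3(BJ)/def2-SVP, in electronic energy, moves the barrier, counted from the reactant at its lowest located minimum, by 0.7 kcal/mol, which counts as about the same. As a second test, going from the gas phase to a conductor-like polarizable continuum model of toluene at B3LYP-D3(BJ)/def2-SVP, in electronic energy, moves the barrier, counted from the reactant at its lowest located minimum, by 0.4 kcal/mol, which counts as about the same. Now the height itself, at five levels. On the geometries optimised at B3LYP-D3(BJ)/def2-SVP, the saddle point's and those of the minima on both sides, the barrier in electronic energy above the reactant at its lowest located minimum in the gas phase comes to 44.4 kcal/mol at B3LYP-D3(BJ)/def2-SVP, 40.9 kcal/mol at M06-2X/6-31G(d), 49.1 kcal/mol at PBE0-D3(BJ)/def2-SVP, 45.0 kcal/mol at ωB97X-D/def2-SVP and 34.0 kcal/mol at ωB97M-V/def2-TZVP. The blind forecast of 29.0 kcal/mol for the barrier in electronic energy above the reactant at its lowest located minimum at ωB97M-V/def2-TZVP//B3LYP-D3(BJ)/def2-SVP in the gas phase was 5.0 kcal/mol too low.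

Then the lengths of the changing bonds, starting with the one that ties C6 to C1. The optimised structures have a C6-C1 distance of 1.55 Å at the reactant end of the path and a C6-C1 distance of 1.62 Å at the transition state. The forecast of 1.68 Å for C6-C1 was 0.06 Å too long, which counts as a hit. The bond that ties the diazo group to its carbon comes next. Here the calculation has a C2-N4 distance of 1.31 Å at the reactant end of the path and a C2-N4 distance of 2.23 Å at the transition state. The forecast of 2.05 Å for C2-N4 was 0.18 Å too short. The third bond is the new one. For it the geometries give a C6-C2 distance of 2.21 Å and a C6-C2 distance of 1.51 Å at the product end of the path. C6-C1 at the transition state, 1.62 Å, is shorter than C6-C2, 2.21 Å.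

How far has each bond come? The bond orders are of Wiberg's kind, in the IAO basis and the charges are IAO charges, at B3LYP-D3(BJ)/def2-SVP. The forming and breaking bonds show a C6-C2 bond order of 0.19 at the transition state, a C6-C1 bond order of 0.75 and a C2-N4 bond order of 0.19. Alongside them stand a C1-C2 bond order of 1.38 and an N4-N3 bond order of 2.97. On the departing nitrogen the calculation places a charge of 0.26 e on N4 at the reactant end of the path and a charge of 0.04 e on N4 at the transition state. On the carbon it leaves, the values are a charge of -0.29 e on C2 at the reactant end of the path and a charge of -0.22 e on C2 at the transition state. Expressed as progress, C2-N4 has made 86% of its change in bond order. For the two bonds at C6, C6-C2 has made 19% of its change in bond order, and C6-C1 has made 19% of its change in bond order. On average the three forming and breaking bonds stand at 41% of their change in bond order, and the calculation adds a synchronicity of 0.46 at the transition state. C2-N4 is further along than C6-C2 at the transition state, and at the transition state, C2-N4 is further along than C6-C1. Along the path C6-C2 lags behind C2-N4, and along the path C2-N4 changes before C6-C1. The path runs in one stage. The blind forecast that the transition state would be central holds: the saddle point is central.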